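How does this molecule come apart, and how high is the climb?

Good question. Start with what is drawn: `CC(NO)[CH:5](N)[CH2:7][NH2:3]>>[NH2+:3]=[CH-:7].CC(NO)[CH2:5]N`. C7 carries the amino group of N3 and the hydrogen H7. Its neighbour C5 carries a second amino group. The other neighbour of C5 is a carbon with a methyl group and a hydroxyamino group. Reading across the arrow, C5-H7 forms, while C7-H7 and C5-C7 break. C7-N3 rises to a double bond, and C7 and N3 leave as a fragment of their own. The rest of the skeleton keeps C5, now with the former H7 on it.

What can be reasoned from these structures alone? The forecaster reasoned that a strong carbon-carbon bond would be lost. It expected one carbon-hydrogen bond to be traded for another of similar strength. It reasoned that the net cost would be close to that of forming a divalent carbon, only partly repaid by the lone pair on N3. It thought that H7 would have to cross between the carbons with C5-C7 already stretched, so the barrier should sit above the reaction energy. The forecaster judged C5-C7 the weakest bond, so it expected that bond to stretch first. H7 should swing across only then. Such an order should give a late transition state close to the separated fragments. The path should run in two stages through one saddle point, with carbon-carbon stretching and then hydrogen transfer.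

Now for the calculation. Throughout what comes next, energies are given in electronic energy at B3LYP-D3(BJ)/def2-SVP in the gas phase, unless something else is named, and a barrier is counted from the minimum at the reactant end of the path, and the bond orders are of Wiberg's kind, in the IAO basis.

Watch H7, C5 and C7. 1% into the stretch of the path in which the bonds change, the electronic energy at B3LYP-D3(BJ)/def2-SVP in the gas phase stands at 25.4 kcal/mol above the minimum at the reactant end of the path; C5-H7 is 2.47 Å long (bond order 0.00), C7-H7 is 1.10 Å long (0.96), C5-C7 is 1.98 Å long (0.81).

Where does the transition state lie? The transition state lies at 50% of the stretch of the path in which the bonds change. The blind forecast that the transition state would be late does not hold: judged by how far the bond changes have come, the transition state is early.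

How high does it stand? The calculation gives a barrier in electronic energy above the minimum at the reactant end of the path at B3LYP-D3(BJ)/def2-SVP in the gas phase that comes to 74.9 kcal/mol. Beside it stands a barrier in electronic energy above the minimum at the reactant end of the path at ωB97M-V/def2-TZVP//B3LYP-D3(BJ)/def2-SVP in the gas phase that comes to 82.2 kcal/mol. As for the height of the climb, the blind forecast of 82.0 kcal/mol for the barrier in electronic energy above the minimum at the reactant end of the path at B3LYP-D3(BJ)/def2-SVP in the gas phase lies 7.1 kcal/mol over the calculated value.

Do the bonds change together, or one after the other? C5-C7 reaches half of its change at 48% of the stretch of the path in which the bonds change; C5-H7 reaches half of its change at 56% of that stretch; C7-H7 reaches half of its change at 56% of that stretch. At the transition state, C5-C7 is further along than C5-H7, and C5-C7 is further along than C7-H7 at the transition state. The sequence: the blind forecast that C5-C7 would change before C5-H7 along the path has the numbers leaning in its favour: they put C5-C7 ahead, though not by enough on every measure for a firm call. The forecast that the path would run in two stages does not hold: the path runs in one stage.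

Return now to H7, C5 and C7 at the saddle point itself. 50% into the stretch of the path in which the bonds change, the electronic energy at B3LYP-D3(BJ)/def2-SVP in the gas phase stands at 74.9 kcal/mol above the minimum at the reactant end of the path; C5-H7 is 1.54 Å long (bond order 0.27), C7-H7 is 1.20 Å long (0.67), C5-C7 is 2.42 Å long (0.45).

The point at 50% of that stretch is not the path's end: its energy stands 25.6 kcal/mol above the minimum at the product end of the path. The step as a whole carries a 49.3 kcal/mol reaction energy in electronic energy between the minima at the two ends of the path at B3LYP-D3(BJ)/def2-SVP in the gas phase.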